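Notes to self on this one. The forecaster could see the structures, the bonds that change, the level and the medium, and it could see no number of the calculation. The step as drawn: `COC(OC)/[CH:4]=[CH:2]\[CH2:5][O:6][C:1]#[N:8]>>COC(OC)[C@@H:4]([CH:2]=[CH2:5])[N:8]=[C:1]=[O:6]`.

As drawn, from left to right, this step is a [3,3]-sigmatropic rearrangement of an allylic cyanate or thiocyanate to an isocyanate or isothiocyanate.

Reading the left side: C5 is a methylene end joined to O6, O6 is joined to C1, and C1 carries N8 through a triple bond. On the other side of C5 sits C2, which is double bonded to C4, and C4 carries the carbon with the two methoxy groups. On the right side, N8 sits on C4, C1 is double bonded to both N8 and O6, and C2 is double bonded to C5, which has become a terminal methylene. So the drawing asks for N8-C4 to form and O6-C5 to break. C5-C2 rises to a double bond, C2-C4 drops to a single bond, and C1-O6 rises to a double bond. The reacting atoms are C4, C2, C5, O6, C1 and N8, and at the transition state they form a ring of six atoms.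

The forecaster reasoned that going from the cyanate to the isocyanate should release considerable energy. It argued that so strong a driving force should give a transition state resembling the reactant, so it guessed an early transition state. From that it expected O6-C5 to be stretched only moderately at that point. It expected N8-C4 to be still quite long there. The forecaster judged that the carbon with the two methoxy groups should take no part in bonding and should raise the barrier only modestly. The forecaster argued that the heteroatom end should polarize the array, and that the much more stable product should help the step along. On those lines it guessed one figure for the barrier and one figure for each of the two distances.

Now to the calculated structures. The saddle point carries a single imaginary frequency of 289i cm-1. O6-C5 makes up 57% of the stretching of the two forming and breaking bonds in the imaginary mode, and N8-C4 makes up 43% of the stretching of the two forming and breaking bonds in the imaginary mode.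

Start with the carbon-oxygen bond that has to break. The reactant has an O6-C5 distance of 1.48 Å at the reactant end of the path, and the saddle point has an O6-C5 distance of 2.05 Å at the transition state. The forecast of 1.95 Å for O6-C5 is 0.10 Å shorter than the calculated value and counts as a hit.

For the nitrogen-carbon bond that has to form, the calculation has an N8-C4 distance of 1.45 Å at the product end of the path and an N8-C4 distance of 2.44 Å at the transition state. The forecast of 2.15 Å for N8-C4 is 0.29 Å shorter than the calculated value.

Next, the energies. Unless something else is named, an energy here is an electronic energy at ωB97M-V/def2-TZVP on geometries from B3LYP-D3(BJ)/def2-SVP in the gas phase and a barrier is counted from the minimum at the reactant end of the path. The step as a whole comes with a reaction energy that comes to -27.2 kcal/mol between the minima at the two ends of the path, in electronic energy at ωB97M-V/def2-TZVP//B3LYP-D3(BJ)/def2-SVP in the gas phase. The climb comes out as a barrier of 21.0 kcal/mol above the minimum at the reactant end of the path, in electronic energy at ωB97M-V/def2-TZVP//B3LYP-D3(BJ)/def2-SVP in the gas phase. The blind forecast of 23.0 kcal/mol for the barrier in electronic energy above the minimum at the reactant end of the path at ωB97M-V/def2-TZVP//B3LYP-D3(BJ)/def2-SVP in the gas phase lies 2.0 kcal/mol over the calculated value and counts as a hit.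

That leaves the electronic picture of the saddle point. For this part, the charges are IAO charges and the bond orders are of Wiberg's kind, in the IAO basis, at B3LYP-D3(BJ)/def2-SVP. The bonds that form and break carry an N8-C4 bond order of 0.18 at the transition state and an O6-C5 bond order of 0.34. The three-carbon part of the ring carries a C5-C2 bond order of 1.41 and a C2-C4 bond order of 1.54. The opposite part of the ring carries a C1-O6 bond order of 1.52 and an N8-C1 bond order of 2.38.

How far has each bond come? O6-C5 has covered 60% of the way to its product bond order, and N8-C4 has covered 18% of the way to its product bond order. On average the two forming and breaking bonds stand at 39% of their change in bond order, and the calculation adds a synchronicity of 0.47 at the transition state. At the transition state, O6-C5 is further along than N8-C4. Along the path the bonds change in one stage. As for where the saddle point stands along the path, the blind forecast that the transition state would be early holds: the transition state is early.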